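`CC(C)/[CH:8]=[S+:5]/[O-:3].Fc1ccc([C:7]#[CH:9])cc1`

Reading the drawing: C8 carries an isopropyl group and one hydrogen, C7 carries a para-fluorophenyl ring, and C9 carries only its hydrogen. The fluorine is on the para carbon of that aryl ring, so it is neither on nor next to a reacting atom.

One partner, `CC(C)/[CH:8]=[S+:5]/[O-:3]`, has a three-atom reacting unit: C8 double-bonded to S5, and S5 single-bonded to O3, with a formal plus charge on S5 and a formal minus charge on O3. The isopropyl group is drawn trans to O3 across the carbon-sulfur double bond, which puts the hydrogen on C8 cis to O3. The other partner, `Fc1ccc([C:7]#[CH:9])cc1`, is a terminal aryl alkyne, with C7 triple-bonded to C9.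

The whole change as drawn is `CC(C)/[CH:8]=[S+:5]/[O-:3].Fc1ccc([C:7]#[CH:9])cc1>>CC(C)[C@@H:8]1[S:5][O:3][CH:9]=[C:7]1c1ccc(F)cc1`. The two ends of the three-atom unit add across the triple bond. C8-C7 forms between the carbon end of the unit and the aryl-bearing alkyne carbon, and O3-C9 forms between the oxygen end and the hydrogen-bearing alkyne carbon. In the same step, C8-S5 drops to a single bond and C7-C9 goes from a triple to a double bond.

The product, `CC(C)[C@@H:8]1[S:5][O:3][CH:9]=[C:7]1c1ccc(F)cc1`, is a neutral ring of five atoms, running C8, S5, O3, C9, C7 and back to C8, with no formal charges left. Sulfur has just its two ring neighbours, C8 and O3. Every group stays on its carbon. The isopropyl group and the hydrogen remain on C8, now a stereocentre in the ring. The para-fluorophenyl ring remains on C7, one end of the ring double bond. C9, the other end, keeps its hydrogen and is now bonded to O3. The isopropyl and aryl groups therefore end up on neighbouring ring carbons.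

As drawn, this reaction is a 1,3-dipolar cycloaddition of a sulfine (a thiocarbonyl oxide) to an alkyne; a card of that class is counted over 49 such reactions that we have computed ourselves, each with a path that joins its two ends; all of them are computed here along the path that bonds the substituted carbon of the alkyne to the carbon end of the dipole, and vary in the group trans to the oxygen on the thiocarbonyl S-oxide's hydrogen-bearing carbon and in the group on the triple bond; the card was counted without this reaction, of which the same holds. Energies are electronic energies at ωB97M-V/def2-TZVP//B3LYP-D3(BJ)/def2-SVP in the gas phase; a barrier counts from the separated molecules. The card's barriers have a median of 16.8 kcal/mol, which is the card's estimate for this reaction; eight of ten lie between 14.8 kcal/mol and 23.4 kcal/mol. With each member left out in turn, the median of the others misses its barrier by 2.6 kcal/mol on the mean and comes within two kcal/mol for 53% of them. Computed for this reaction itself, the barrier is 21.7 kcal/mol. This barrier lies inside the span in which eight of ten of the card's barriers lie. The estimate came out 4.9 kcal/mol too low, a miss larger than the card's mean error of 2.6 kcal/mol. At the saddle point, C8-C7: between 2.29 Å and 2.43 Å in eight of ten of the card's reactions, 2.35 Å in their median, which is the estimate, 2.37 Å in the calculation, 0.02 Å apart; O3-C9: between 1.92 Å and 2.09 Å in eight of ten of the card's reactions, 2.02 Å in their median, which is the estimate, 1.96 Å in the calculation, 0.06 Å apart. Which of the two forming bonds is the longer, the estimate has right: C8-C7. The saddle point is early, judged by how far the bond changes have come.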